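`CC(=O)c1cc[c:5]([O:7]/[C:8](C(F)(F)F)=[N:9]/C)cc1`

C5-N9 has to be made and C5-O7 has to be broken, and the labelled scheme carries both: `CC(=O)c1cc[c:5]([O:7]/[C:8](C(F)(F)F)=[N:9]/C)cc1>>CC(=O)c1cc[c:5]([N:9](C)[C:8](C(F)(F)F)=[O:7])cc1`. The step drawn here, read from left to right, is a Chapman rearrangement.

Start with the left side. The reactant is one neutral molecule, an imidate. Its benzene ring has two substituents, para to each other: an acetyl group and the oxygen O7, which is bonded to ring carbon C5. O7 links C5 to C8 through single bonds. C8 bears a trifluoromethyl group and has a double bond to N9, and N9 bears a methyl group. The reacting atoms therefore form a chain, C5, O7, C8, N9, with C5 at one end and N9 at the other. C5 and N9 have no bond between them on this side; they are joined through O7 and C8.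

Now the changes. C5 keeps its two ring neighbours and exchanges its third partner: C5-O7 breaks and C5-N9 forms. C8 stays bonded to both O7 and N9, and it keeps the trifluoromethyl group. O7-C8 rises to a double bond. C8-N9 drops to a single bond. The acetyl group stands outside the list of changing bonds: it is para to C5 on both sides of the arrow, and its carbonyl is untouched. No hydrogen changes place, and nothing is lost or added, so reactant and product are isomers.

The product is an amide. Its new carbon-nitrogen bond puts the ring on N9, which now bears the ring, the methyl group and C8. The new carbonyl at C8 has O7 as its oxygen, and O7 is bonded to nothing else.

In this class one molecule passes through the saddle point; level, geometries and harmonic frequencies: B3LYP-D3(BJ)/def2-SVP; an ideal gas, 298.15 K, 1 atm; barriers count from the reactant at its lowest located minimum. Added here are the changes in zero-point energy and thermal enthalpy and the entropy term, which is minus the temperature times the change in entropy. The barrier goes from 41.8 kcal/mol in electronic energy to 40.1 kcal/mol in free energy: by -1.7 kcal/mol. 127 reactions counted for the class: a median correction of -1.0 kcal/mol, four in five between -1.7 kcal/mol and -0.5 kcal/mol; here it lies at the lower end of that range. For a further reaction of the class: its electronic barrier less 1.0 kcal/mol, margin 0.7 kcal/mol: enough in at least four of five counted reactions. Here: 41.8 kcal/mol less 1.0 kcal/mol leaves 40.8 kcal/mol, against 40.1 kcal/mol computed: 0.7 kcal/mol apart, inside the margin.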